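The diene `Cl[c:8]1[cH:7][cH:4][cH:1]o1` is a five-membered ring whose oxygen joins C8 and C1; C8 bears a chlorine atom and C1 a hydrogen. Its partner `O=C1C=CC(=O)[C:2](F)=[CH:5]1` is a six-membered ring with two carbonyl groups, each of them next to one end of the C5-C2 double bond; C2 bears a fluorine atom and C5 a hydrogen. In the product `O=C1C=CC(=O)[C@@:2]2(F)[C@@H:5]1[C@:8]1(Cl)[CH:7]=[CH:4][C@H:1]2O1` C8-C5 forms and C1-C2 forms, and the oxygen bridges the ring thus closed. C7-C4 rises to a double bond. C8-C7, C4-C1 and C5-C2 each drop to a single bond. The reacting atoms form a ring of six atoms at the exo transition state.

From the structures one would expect a reluctant diene to meet a willing partner. The forecaster reasoned that the five-membered ring would give up its cyclic stabilization as C8 and C1 become saturated bridgeheads. The chlorine was expected to do nothing much for the diene. The forecaster argued that the two carbonyl groups and the fluorine should make the double bond of the six-membered ring a strong acceptor, so that the barrier should come out moderate. For the reaction energy the forecaster thought that the lost stabilization and the bridged skeleton would offset much of what the two new single bonds return.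

An energy needs its convention: barriers are counted from the separated molecules; unless something else is named they are given in electronic energy, in the gas phase, at ωB97M-V/def2-TZVP//B3LYP-D3(BJ)/def2-SVP. For the saddle point the calculation finds a 17.6 kcal/mol barrier in electronic energy above the separated molecules at ωB97M-V/def2-TZVP//B3LYP-D3(BJ)/def2-SVP in the gas phase. The blind forecast of 14.0 kcal/mol for the barrier in electronic energy above the separated molecules at ωB97M-V/def2-TZVP//B3LYP-D3(BJ)/def2-SVP in the gas phase was 3.6 kcal/mol too low. The adduct comes with a reaction energy in electronic energy between the separate, relaxed molecules of the two sides at ωB97M-V/def2-TZVP//B3LYP-D3(BJ)/def2-SVP in the gas phase that comes to -11.5 kcal/mol. On this second quantity, the blind forecast of -8.0 kcal/mol for the reaction energy in electronic energy between the separate, relaxed molecules of the two sides at ωB97M-V/def2-TZVP//B3LYP-D3(BJ)/def2-SVP in the gas phase was 3.5 kcal/mol too high.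

The starting point of the count can be moved. The two partners form a complex, and the same saddle point then stands as a 24.1 kcal/mol barrier in electronic energy above the complex of the two partners at ωB97M-V/def2-TZVP//B3LYP-D3(BJ)/def2-SVP in the gas phase.

The level can be changed as well: on the geometries optimised at B3LYP-D3(BJ)/def2-SVP, the saddle point's and those of the minima on both sides, the barrier in electronic energy above the separated molecules in the gas phase comes to 14.3 kcal/mol at B3LYP-D3(BJ)/def2-SVP, 14.9 kcal/mol at M06-2X/6-31G(d), 14.7 kcal/mol at PBE0-D3(BJ)/def2-TZVP, 17.9 kcal/mol at ωB97X-D/6-311+G(d,p) and 17.6 kcal/mol at ωB97M-V/def2-TZVP. Against the level of the geometry, going from B3LYP-D3(BJ)/def2-SVP to M06-2X/6-31G(d)//B3LYP-D3(BJ)/def2-SVP, in electronic energy in the gas phase, moves the barrier, counted from the separated molecules, by 0.6 kcal/mol, which counts as about the same. Likewise, going from B3LYP-D3(BJ)/def2-SVP to PBE0-D3(BJ)/def2-TZVP//B3LYP-D3(BJ)/def2-SVP, in electronic energy in the gas phase, moves the barrier, counted from the separated molecules, by 0.3 kcal/mol, which counts as about the same. For the remaining shift, going from B3LYP-D3(BJ)/def2-SVP to ωB97X-D/6-311+G(d,p)//B3LYP-D3(BJ)/def2-SVP, in electronic energy in the gas phase, raises the barrier, counted from the separated molecules, by 3.6 kcal/mol.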